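`Br/[CH:9]=[CH:1]/[CH:7]=[CH2:3].O=C1C[C:6](=[CH2:4])C(=O)O1`

On the anhydride side, `[CH2:4]=[C:6]1CC(=O)OC1=O`, the reacting carbon C6 is bonded to a ring carbonyl carbon and a ring methylene, while C4 is a bare methylene end; this partner is the same in every member. On the diene side, C3 is also a bare methylene end, and the other terminus, C9, bears the group that varies: a bromine atom in `C=C/C=C/Br`, a nitro group in `C=C/C=C/[N+](=O)[O-]`, a methyl group in `C=C/C=C/C` and a methylthio group in `C=C/C=C/SC`.

The step, written out for the bromo member, is `Br/[CH:9]=[CH:1]/[CH:7]=[CH2:3].O=C1C[C:6](=[CH2:4])C(=O)O1>>O=C1C[C@:6]2(C(=O)O1)[CH2:3][CH:7]=[CH:1][C@@H:9](Br)[CH2:4]2`. Two bonds form, C3-C6 and C9-C4, and the reacting atoms form a ring of six atoms. C7-C1 rises to a double bond, C3-C7 drops to a single bond, C1-C9 drops to a single bond and C6-C4 drops to a single bond.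

What differs sits directly on C9, one of the two carbons that take a new bond. The atom attached there is carbon in the methyl member, sulfur in the methylthio member, nitrogen in the nitro member and bromine in the bromo member. The methyl and methylthio members both carry a methyl group, directly on C9 or through sulfur. The bromo and nitro members carry none, and the nitro group alone has formal charges, on nitrogen and oxygen. What does the group on C9 do to the barrier, and what to the two new bonds at the transition state?

Throughout, energies are given in electronic energy at ωB97M-V/def2-TZVP//B3LYP-D3(BJ)/def2-SVP in the gas phase, unless something else is named, and a barrier is counted from the separated molecules. For the pair that carry a methyl group, the barrier in electronic energy above the separated molecules at ωB97M-V/def2-TZVP//B3LYP-D3(BJ)/def2-SVP in the gas phase for the methyl member, 16.6 kcal/mol, and that for the methylthio member, 16.5 kcal/mol, are about the same. The other pair stands beside it: the barrier in electronic energy above the separated molecules at ωB97M-V/def2-TZVP//B3LYP-D3(BJ)/def2-SVP in the gas phase for the bromo member, 17.4 kcal/mol, and that for the nitro member, 17.6 kcal/mol, are about the same. Across the four members the calculation gives a range of 1.1 kcal/mol between the lowest and the highest value of the barrier in electronic energy above the separated molecules at ωB97M-V/def2-TZVP//B3LYP-D3(BJ)/def2-SVP in the gas phase in the series. Alongside it stands a range of 0.9 kcal/mol between the lowest and the highest value of the barrier in electronic energy above the separated molecules at B3LYP-D3(BJ)/def2-SVP in the gas phase in the series.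

Which other quantity changes from member to member? Take the reaction energy first. In rising order of the reaction energy in electronic energy between the separate, relaxed molecules of the two sides at ωB97M-V/def2-TZVP//B3LYP-D3(BJ)/def2-SVP in the gas phase: the bromo member, -48.0 kcal/mol; the methyl member, -46.5 kcal/mol, and the methylthio member, -46.3 kcal/mol, and the nitro member, -46.0 kcal/mol, about the same.

The geometry of the saddle point comes next, starting with the bond to the ring carbon C6: in rising order of the length of C3-C6 at the transition state: the methylthio member, 2.32 Å; the bromo member, 2.42 Å, and the nitro member, 2.42 Å, and the methyl member, 2.44 Å, about the same. For the other new bond, the optimised structures have C9-C4 at 2.10 Å at the transition state of the methyl member and C9-C4 at 2.13 Å at the transition state of the methylthio member. The remaining pair has C9-C4 at 2.12 Å at the transition state of the bromo member and C9-C4 at 2.11 Å at the transition state of the nitro member.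

From here on, bond orders are Wiberg bond orders in the IAO basis, at B3LYP-D3(BJ)/def2-SVP. How far has each new bond come by that measure? In the computed structures, the transition state is early in all four members. C3-C6 has made 26% of its change in bond order at the transition state of the methyl member, and C9-C4 has made 44% of its change in bond order. At the transition state of the methyl member, C3-C6 is less advanced than C9-C4. C3-C6 has made 27% of its change in bond order at the transition state of the bromo member, and C9-C4 has made 43% of its change in bond order. C9-C4 is further along than C3-C6 at the transition state of the bromo member. C3-C6 has made 31% of its change in bond order at the transition state of the methylthio member, and C9-C4 has made 43% of its change in bond order. C3-C6 has made 28% of its change in bond order at the transition state of the nitro member, and C9-C4 has made 43% of its change in bond order.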